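Which bonds are made and broken in `c1ccc([C:4]#[N+:2][CH2-:8])cc1.c1cc([C:9]#[CH:3])co1>>c1ccc([C:4]2=[N:2][CH2:8][C:9](c3ccoc3)=[CH:3]2)cc1`, and what does the barrier of this step come to in two kinds of calculation?

The bonds to make are C4-C3 and C8-C9, two new carbon-carbon bonds. As drawn, from left to right, this step is a 1,3-dipolar cycloaddition of a nitrile ylide to an alkyne. In the ylide, C4 carries a phenyl ring and a triple bond to N2, which bears a formal positive charge. N2 is joined by a single bond to C8, a methylene end with a formal negative charge. In the alkyne, C9 carries a furan ring, attached through a ring carbon that has no bond to the oxygen, and C3 is the terminal carbon with its one hydrogen. The labels give the pairing: C4, the phenyl-bearing end of the ylide, meets C3, the hydrogen-bearing end of the alkyne, while C8, the methylene end, meets C9, the furan-bearing end. No bond breaks outright. C3-C9 is a double bond in the product, and the carbon-nitrogen triple bond of the ylide is a double bond there as well. The product holds a new five-membered ring of one nitrogen and four carbons, and it carries no formal charge. In that ring C4 bears the phenyl ring, C3 bears its hydrogen, C8 is a methylene group between N2 and C9, and C9 bears the furan ring.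

The geometries come from B3LYP-D3(BJ)/def2-SVP; the barriers, electronic energies in the gas phase, count from the separated molecules. Between B3LYP-D3(BJ)/def2-SVP and ωB97M-V/def2-TZVP this step's barrier moves by +3.3 kcal/mol: from 5.9 kcal/mol to 9.2 kcal/mol. In its class, 143 steps computed alike, the same change comes to +2.8 kcal/mol in the median and to between +2.2 kcal/mol and +3.5 kcal/mol in eight of ten: this step lies inside that span. The barrier at ωB97M-V/def2-TZVP of a next step computed alike is estimated by its barrier at B3LYP-D3(BJ)/def2-SVP with the class's median added, give or take 0.7 kcal/mol: eight of ten or more of the counted steps lay inside. With nothing added this step's barriers at B3LYP-D3(BJ)/def2-SVP and at ωB97M-V/def2-TZVP lie 3.3 kcal/mol apart; once the median is added the distance is 0.5 kcal/mol (the sum: 8.7 kcal/mol): within the allowance. This step is itself among the 143 steps counted.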